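Start with the ring on the left of the arrow: `COc1ccccc1[C:2]1=[CH:5][CH2:8][S:3](=O)(=O)[CH2:4]1>>COc1ccccc1[C:2]([CH:5]=[CH2:8])=[CH2:4].O=[S:3]=O`. It has five members: S3, C4, C2, C5 and C8. S3 carries two oxygens, which makes it a sulfone, and it is joined to two methylene carbons, C4 and C8. C2 carries the aryl group, a benzene ring with a methoxy group on the position next to the point of attachment. C2 is doubly bonded to C5, and C5 bears one hydrogen. Neither methylene carbon carries a substituent. The aryl group therefore stands on one end of the ring alkene, right next to C4, while C8 is the neighbour of the unsubstituted end.

Now read across the arrow. On the right, sulfur dioxide stands alone as a small molecule, with both oxygens still on S3. What stays behind is an open chain of four carbons, a diene with the aryl group on an inner carbon. C8-S3 breaks. C4-S3 breaks. Those are the two bonds that go, and the ring opens. C8-C5 rises to a double bond. C2-C4 rises to a double bond. C5-C2 drops to a single bond. No new link between separate atoms appears, since every carbon-carbon connection of the diene already exists in the ring. C2 has a double bond on both sides of the arrow, to C5 on the left and to C4 on the right. The aryl ring and its methoxy group stay as drawn throughout.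

How high is the pass between the sulfone and these two products?

No structure was relaxed in a solvent: each number there rests on single points at the gas-phase geometries and is set against the gas phase; energies are electronic, at B3LYP-D3(BJ)/def2-SVP, the barrier counted from the minimum at the reactant end of the path; 0.5 kcal/mol or less counts as about the same. For this loss of sulfur dioxide, the calculation finds a barrier of 19.4 kcal/mol in the gas phase. For acetonitrile, the conductor-like model raises the barrier by 2.2 kcal/mol; SMD raises it by 2.2 kcal/mol. For toluene, the conductor-like model raises the barrier by 1.3 kcal/mol; SMD raises it by 1.3 kcal/mol. Of the two solvents in the conductor-like model, acetonitrile gives the higher barrier, by 0.9 kcal/mol. Charges are IAO charges. The labelled atoms are the five ring atoms as drawn, C2, C4, C5, C8 and S3, and the bonds that change at them are C8-S3 and C4-S3, which break, C8-C5 and C2-C4, which rise to double bonds, and C5-C2, which drops to a single bond. Signs aside, the labelled atoms bear 0.62 e less charge at the transition state than at the reactant end of the path. In every 100 steps computed alike whose labelled atoms bear over 0.10 e less charge, signs aside, at the transition state, acetonitrile in the conductor-like model lowers the barrier in 31, raises it in 33 and leaves it about the same in 36: this step belongs to the 33 with the higher barrier; in SMD acetonitrile raises this step's barrier. With the geometries unchanged, a better level, ωB97M-V/def2-TZVP, gives this step a gas-phase barrier of 34.7 kcal/mol.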